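Which bonds have to be made and broken in `C[N+:8](=[CH2:7])[CH-:5]/[CH:6]=[C:2](/c1c(F)c(F)c(F)c(F)c1F)[CH3:4]>>C[N:8]([CH3:7])/[CH:5]=[CH:6]\[C:2](c1c(F)c(F)c(F)c(F)c1F)=[CH2:4]`, and what barrier does this step have?

H4-C7 is the bond to make and H4-C4 is the bond to break. The step drawn here, read from left to right, is a [1,6] shift of hydrogen from a methyl group, cis to the dipole on the far carbon of the vinyl group, to the methylene end of a vinyl azomethine ylide, giving an N-methyl-1-aminodiene.

Start with the reactant, `[CH2:7]=[N+:8](C)[CH-:5]/[CH:6]=[C:2](\[CH3:4])c1c(F)c(F)c(F)c(F)c1F`. Its nitrogen, N8, carries a formal positive charge and three substituents: a methyl group, the methylene carbon C7 through a double bond, and C5 through a single bond. C5 bears one hydrogen and the formal negative charge. From C5 a single bond runs to C6, and C6 is joined to C2 by a double bond. Besides C6, C2 bears two groups: a pentafluorophenyl ring and the methyl carbon C4, which holds H4 and two further hydrogens. As drawn, C4 stands cis to C5 across the double bond between C2 and C6, and the pentafluorophenyl ring stands trans to C5. The chain from C4 to C7 runs through C2, C6, C5 and N8.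

Going to the product, `[CH2:4]=[C:2](/[CH:6]=[CH:5]\[N:8](C)[CH3:7])c1c(F)c(F)c(F)c(F)c1F`, N8-C7 drops to a single bond, and C7, now holding the former H4, is a methyl group on a nitrogen with no formal charge. C6-C5 rises to a double bond, with N8 and C2 cis across it as drawn, and C5 carries no charge. C2-C6 drops to a single bond and C4-C2 rises to a double bond, leaving C4 a methylene end on C2.

Both barriers are electronic energies in the gas phase, counted from the reactant at its lowest located minimum, on geometries from B3LYP-D3(BJ)/def2-SVP. 7.5 kcal/mol at B3LYP-D3(BJ)/def2-SVP, 7.7 kcal/mol at ωB97M-V/def2-TZVP: this step's barrier moves by +0.2 kcal/mol between the two. The median move among 127 steps of its class computed alike is +2.3 kcal/mol; eight of ten are found in the span from +1.2 kcal/mol to +3.3 kcal/mol: this step lies under the lower end of that span. On a next step computed alike the B3LYP-D3(BJ)/def2-SVP barrier and the class's median together estimate the barrier that ωB97M-V/def2-TZVP would give, allowance 1.1 kcal/mol: among the steps counted the allowance covered eight of ten or more. Left as they are, this step's two barriers are 0.2 kcal/mol apart; counting the median in, the sum is 9.8 kcal/mol, the distance 2.1 kcal/mol: outside the allowance; on this step the median added makes the miss larger, not smaller. This step is itself among the 127 steps counted.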